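We begin with the forecaster's first thought, and that thought would come straight from the drawing. Here is the drawing on the board: `C[O:1][C:2](C)(O)[CH2:6][NH:5]N>>C[O:1][CH2:6][C:2](C)(O)[NH:5]N`.

The forecaster reasoned at a glance that O1 would move from C2 to C6, while N5 would move the other way, from C6 to C2.

Let us read the board slowly, atom by atom. On the left, O1 carries a methyl group and is bonded to C2, and C2 also bears a methyl group and a hydroxyl group. C2 is bonded to C6, a methylene carbon, and C6 to N5, which carries a terminal amino group. On the right, O1 is bonded to C6 and N5 is bonded to C2. So C2-N5 and C6-O1 form, while C2-O1 and C6-N5 break.

The forecaster pictured a single four-centre cycle through C2, C6, O1 and N5, with both migrating atoms expected to cross the same carbon-carbon bond at once. The forecaster assumed that no intermediate and no proton transfer would step in to help. It expected each migrating atom to be bonded to both carbons at partial strength.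

What should that cost? The forecaster argued that electronegative heteroatoms would hold their bonding pairs tightly. It reasoned that neither atom would offer a low-lying empty orbital to the carbon electrons, and it thought the four-centre geometry would force poor overlap. The forecaster thought the hydroxyl oxygen on C2 could help C2-O1 to break a little, but it concluded that this help would leave the barrier out of thermal reach.

The forecaster judged the two sides to be close isomers, and it expected a nearly thermoneutral swap. A swap of that kind through a symmetric ring should pass a transition state roughly midway. The forecaster expected the breaking carbon-nitrogen bond and the forming carbon-oxygen bond to have similar lengths there, and it reasoned that the smaller oxygen would keep its bond slightly the shorter.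

Now we turn to the calculation, and we ask first how high the climb is. What follows is electronic energy at ωB97M-V/def2-TZVP on geometries from B3LYP-D3(BJ)/def2-SVP in the gas phase wherever nothing else is named, with each barrier counted from the minimum at the reactant end of the path. The barrier in electronic energy above the minimum at the reactant end of the path in the gas phase, always with the saddle point and the minima on both sides as optimised at B3LYP-D3(BJ)/def2-SVP, comes to 83.9 kcal/mol at B3LYP-D3(BJ)/def2-SVP, 89.8 kcal/mol at M06-2X/def2-TZVP and 87.2 kcal/mol at ωB97M-V/def2-TZVP. The blind forecast of 60.0 kcal/mol for the barrier in electronic energy above the minimum at the reactant end of the path at ωB97M-V/def2-TZVP//B3LYP-D3(BJ)/def2-SVP in the gas phase came out 27.2 kcal/mol too low.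

And how do the two ends of the path compare? For the overall step the calculation gives a 5.5 kcal/mol reaction energy in electronic energy between the minima at the two ends of the path at ωB97M-V/def2-TZVP//B3LYP-D3(BJ)/def2-SVP in the gas phase. At this level and between these minima, the step is more uphill than the nearly thermoneutral swap that the forecaster expected.

Let us go to the saddle point, bond by bond, and take the carbon that receives the oxygen. The bond to nitrogen there starts with C6-N5 at 1.45 Å at the reactant end of the path, and the optimised saddle point has C6-N5 at 1.67 Å at the transition state. The forecast of 2.05 Å for C6-N5 came out 0.38 Å too long.

Its partner on the same carbon comes next, and the saddle point has C6-O1 at 2.14 Å, on the way to C6-O1 at 1.40 Å at the product end of the path. The blind forecast of 2.00 Å for C6-O1 at the transition state came out 0.14 Å too short, which counts as a hit.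

What about the two bonds on the other carbon? The oxygen's old bond begins with C2-O1 at 1.42 Å at the reactant end of the path and reaches C2-O1 at 2.38 Å at the transition state. The new bond to nitrogen has C2-N5 at 1.80 Å, and it ends with C2-N5 at 1.47 Å at the product end of the path. Both oxygen contacts can be set side by side: C6-O1 at the transition state, 2.14 Å, is shorter than C2-O1, 2.38 Å.

Lengths tell us where the atoms are, so let us also ask about the electrons. By bond order is meant the Wiberg bond order in the IAO basis, by charge the IAO charge, at B3LYP-D3(BJ)/def2-SVP. On the oxygen we find O1 with a charge of -0.41 e at the reactant end of the path, and then O1 with a charge of -0.73 e at the transition state. The computed structure at the saddle point has a C2-N5 bond order of 0.51 and a C6-N5 bond order of 0.66. The two oxygen bonds show a C6-O1 bond order of 0.21 and a C2-O1 bond order of 0.08.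

How far has each bond come? C2-O1 has covered 95% of the way to its product bond order, and C2-N5 has covered 52% of the way to its product bond order. For the remaining pair, C6-N5 has covered 36% of the way to its product bond order, and C6-O1 has covered 20% of the way to its product bond order. Along the path the bonds change in one stage. The four forming and breaking bonds have made 51% of their change in bond order on average at the transition state. The blind forecast that the transition state would be central holds: the saddle point is central.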